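Start where nothing has yet changed: two separate molecules, `COC(=O)[CH:2]=[N+:4]=[N-:3]` and `CN(C)[CH:1]=[CH2:9]`. In the diazo ester, C2 carries the ester group and is drawn with a double bond to N4, which is in turn drawn with a double bond to the terminal N3. N4 bears the formal positive charge and N3 the negative one. In the enamine, C1 carries the dimethylamino group and is doubly bonded to the methylene carbon C9.

What has to happen to reach `COC(=O)[C@H:2]1[N:4]=[N:3][C@H:1](N(C)C)[CH2:9]1`? Two bonds form. C2-C9 forms between the ester-bearing carbon and the methylene end. N3-C1 forms between the terminal nitrogen and the amine-bearing carbon. Inside the partners, C2-N4 drops to a single bond and C9-C1 drops to a single bond. The product is a ring of five atoms as drawn, with the ester group on C2, the dimethylamino group on C1, and the formal charges gone.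

That is all the drawings tell. A sceptic wants three further things. Where on the path does the transition state lie? How high is it? And how far has each new bond come at a given point of the path? None of these can be asked until the conventions are fixed. For the energies, barriers are counted from the complex of the two partners; unless something else is named they are given in electronic energy, in the gas phase, at B3LYP-D3(BJ)/def2-SVP. For the bonding measures, the bond orders are of Wiberg's kind, in the IAO basis and the charges are IAO charges.

Now walk forward. The reacting atoms C2, N4, N3, C1 and C9 make up a ring of five atoms at the transition state, with the ester carbonyl group and the reacting C2-N4 double bond in the arrangement called s-trans. What needs to be known on the way to it is the separation across each of the two open edges of that ring and the energy already paid. The calculation finds that at 26% of the stretch of the path in which the bonds change the electronic energy at B3LYP-D3(BJ)/def2-SVP in the gas phase is 23.6 kcal/mol above the complex of the two partners, with C2-C9 at 2.26 Å (bond order 0.26), N3-C1 at 2.43 Å (0.19).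

How much of the path remains until the top? On that point, the transition state comes at 36% of the stretch of the path in which the bonds change. In terms of the bonds, judged by how far the bond changes have come, the transition state is early.

How high is the top, then? The path's own level yields a barrier in electronic energy above the complex of the two partners at B3LYP-D3(BJ)/def2-SVP in the gas phase that comes to 25.0 kcal/mol. One functional with a compact basis is one opinion, and a second is worth hearing on the same geometry: it returns a barrier in electronic energy above the complex of the two partners at ωB97M-V/def2-TZVP//B3LYP-D3(BJ)/def2-SVP in the gas phase that comes to 27.7 kcal/mol.

Is there any pause on the way, any second episode of bond change? According to the computed path, along the path the bonds change in one stage.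

When does each new bond pass its own midpoint? For the carbon-carbon contact, C2-C9 reaches half of its change at 40% of the stretch of the path in which the bonds change. For the nitrogen-carbon contact, N3-C1 reaches half of its change at 51% of that stretch.

What remains is the product side. The thing to inspect there is again the pair of ring-closing edges, C2-C9 and N3-C1, and the energy relative to the starting complex. Beyond the top, at 77% of the stretch of the path in which the bonds change the electronic energy at B3LYP-D3(BJ)/def2-SVP in the gas phase is 2.8 kcal/mol above the complex of the two partners, with C2-C9 at 1.61 Å (bond order 0.93), N3-C1 at 1.95 Å (0.66).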